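`FC(F)(F)[C:8]#[N+:5][O-:6].CC/[CH:1]=[N:3]/C`

What happens to the barrier and to the transition state of a ring-forming step when the group on C8 is trifluoromethyl in one member and cyclopropyl in the other?

The ring in which the bonds change has five atoms: C8, N5, O6, C1 and N3. For the trifluoromethyl member the step as drawn is `FC(F)(F)[C:8]#[N+:5][O-:6].CC/[CH:1]=[N:3]/C>>CC[C@H:1]1[O:6][N:5]=[C:8](C(F)(F)F)[N:3]1C`. In `[O-:6][N+:5]#[C:8]C(F)(F)F` C8 is triply bonded to N5, N5 carries the positive charge and O6 the negative one. In `CC/[CH:1]=[N:3]/C` N3 is doubly bonded to C1, C1 carries an ethyl group and N3 a methyl group. The new bonds are C8-N3 and O6-C1, and they close the ring. N3-C1 drops to a single bond. The cyclopropyl member starts from `[O-:6][N+:5]#[C:8]C1CC1` and the same partner. The one change stands on C8, a reacting atom of the ring that takes on the new bond C8-N3.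

How high is the barrier in each member? How far has each new bond come at the transition state, how evenly do the two change, and where does the step end?

Energies come in now, and the convention is this: here the level is ωB97M-V/def2-TZVP//B3LYP-D3(BJ)/def2-SVP in the gas phase, energies are told in electronic energy and a barrier is measured from the separated molecules, save where something else is named. In the calculation, from the cyclopropyl member to the trifluoromethyl member the barrier in electronic energy above the separated molecules at ωB97M-V/def2-TZVP//B3LYP-D3(BJ)/def2-SVP in the gas phase goes down by 3.1 kcal/mol, from 10.6 kcal/mol to 7.5 kcal/mol.

Bond changes need a measure as well: the bond orders are of Wiberg's kind, in the IAO basis, at B3LYP-D3(BJ)/def2-SVP. The bond to look at now is C8-N3, made at the atom that carries the varied group. The share of its change in bond order that C8-N3 has made at the transition state of the cyclopropyl member, 30%, and that at the transition state of the trifluoromethyl member, 33%, are about the same. Then O6-C1, on the side of the ring opposite C8: how far has it come? The share of its change in bond order that O6-C1 has made at the transition state of the trifluoromethyl member, 6%, is smaller than that at the transition state of the cyclopropyl member, 20%. Inside the trifluoromethyl member the two bonds can be set against each other: at the transition state of the trifluoromethyl member, C8-N3 is further along than O6-C1.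

Now the pair of bonds in each member. On average the two forming bonds stand at 20% of their change in bond order at the transition state of the trifluoromethyl member, and on average the two forming bonds stand at 25% of their change in bond order at the transition state of the cyclopropyl member. Where do these structures stand on the path? The transition state is early in both members. How evenly do the two bonds change? The synchronicity at the transition state of the cyclopropyl member, 0.81, is larger than that at the transition state of the trifluoromethyl member, 0.30.

Both products hold the five-membered ring, with the varied group on C8 and a double bond from C8 to N5. Where does the step end? In the calculation, the reaction energy in electronic energy between the separate, relaxed molecules of the two sides at ωB97M-V/def2-TZVP//B3LYP-D3(BJ)/def2-SVP in the gas phase for the trifluoromethyl member, -51.0 kcal/mol, is lower than that for the cyclopropyl member, -47.3 kcal/mol.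

For the barriers, a second comparison: the barrier in electronic energy above the separated molecules at B3LYP-D3(BJ)/def2-SVP in the gas phase for the cyclopropyl member, 7.1 kcal/mol, is higher than that for the trifluoromethyl member, 3.0 kcal/mol.

Does the progress of O6-C1 at the transition state go along with the barrier here?

In this pair the lower barrier in electronic energy above the separated molecules at ωB97M-V/def2-TZVP//B3LYP-D3(BJ)/def2-SVP in the gas phase goes with the smaller share of its change in bond order that O6-C1 has made at the transition state.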